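I start with the drawing. The reactant is `Fc1ccccc1[C:1]([CH2:3][O:7][CH:8]=[CH2:9])=[CH2:2]`, an allyl vinyl ether. C1 is the central carbon of the allyl part. It carries a phenyl ring with one fluorine beside the point of attachment. C1 also holds two carbons: the terminal methylene C2, joined by a double bond, and the methylene C3, joined by a single bond. C3 is bonded to O7. O7 carries C8, and C8 is doubly bonded to the terminal carbon C9. The reacting atoms run C2, C1, C3, O7, C8, C9, six in all. The aryl ring sits at the middle of the allyl part, on neither end of the chain. C8 and C9 hold only hydrogens beyond the chain.

Now I commit to the bonds. C9-C2 forms. O7-C3 breaks. C8-O7 rises to a double bond. C3-C1 rises to a double bond. C9-C8 drops to a single bond. C1-C2 drops to a single bond. That brings me to the product `[CH2:3]=[C:1]([CH2:2][CH2:9][CH:8]=[O:7])c1ccccc1F`, with an aldehyde end at C8 and a terminal methylene at C3.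

Where is the fork? The bonds give none. Both paths make C9-C2 and break O7-C3. They go by different names: the reacting atoms form a ring of six at the transition state, as a chair on one path and as a boat on the other.

From the structures alone, what should separate them? The forecaster reasoned that the boat would force the two ends of the ring into eclipsed alignment. It expected that the chair would keep the two partial pi systems staggered. The forecaster thought that the aryl group on C1 would lower both barriers roughly equally. It judged that the ortho fluorine would change little between the two shapes. It reasoned that the bare C8 and C9 would neither relieve nor aggravate the eclipsing. The forecaster judged that nothing here would narrow or widen the intrinsic gap. The forecaster expected that the chair path would have the lower barrier, and it expected a definite size for the gap.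

Unless something else is named, an energy here is an electronic energy at ωB97M-V/def2-TZVP on geometries from B3LYP-D3(BJ)/def2-SVP in the gas phase, and a barrier is counted from the reactant at its lowest located minimum. On the order of the two barriers, the blind forecast that the chair path would have the lower barrier holds: the barrier in electronic energy above the reactant at its lowest located minimum at ωB97M-V/def2-TZVP//B3LYP-D3(BJ)/def2-SVP in the gas phase on the chair path, 30.6 kcal/mol, is lower than that on the boat path, 34.7 kcal/mol. The blind forecast of 4.0 kcal/mol for the gap by which the chair path would lie below the other, both barriers taken in electronic energy above the reactant at its lowest located minimum at ωB97M-V/def2-TZVP//B3LYP-D3(BJ)/def2-SVP in the gas phase, came out 0.1 kcal/mol too small, which counts as a hit.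

I write the result down plainly. The barrier in electronic energy above the reactant at its lowest located minimum at ωB97M-V/def2-TZVP//B3LYP-D3(BJ)/def2-SVP in the gas phase of the boat path lies 4.1 kcal/mol above that of the chair path. In the calculation, the chair path is favoured over the boat path, of the paths computed.

Do the two product sides differ? The reaction energy in electronic energy between the separate, relaxed molecules of the two sides at ωB97M-V/def2-TZVP//B3LYP-D3(BJ)/def2-SVP in the gas phase on the chair path, -18.3 kcal/mol, and that on the boat path, -18.3 kcal/mol, are about the same.

Now I walk to each saddle point. I take the chair path. The optimised structure shows lengths of 2.33 Å for C9-C2 and 1.89 Å for O7-C3 at the chair transition state. How far have the changing bonds come? The bond orders are of Wiberg's kind, in the IAO basis, at B3LYP-D3(BJ)/def2-SVP. On average the two forming and breaking bonds stand at 42% of their change in bond order at the chair transition state.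

I turn to the boat path. Its optimised structure shows lengths of 2.38 Å for C9-C2 and 1.94 Å for O7-C3 at the boat transition state. On average the two forming and breaking bonds stand at 43% of their change in bond order. Within this structure, O7-C3 is further along than C9-C2 at the boat transition state.

Where does each saddle point stand on its path? The transition state is central in both paths.

I set the two shapes side by side, one bond at a time. For the forming bond, C9-C2 at the chair transition state, 2.33 Å, is shorter than that bond at the boat transition state, 2.38 Å. For the breaking bond, O7-C3 at the boat transition state, 1.94 Å, is longer than that bond at the chair transition state, 1.89 Å.

Now the balance between the two bond changes. The synchronicity at the boat transition state, 0.71, is smaller than that at the chair transition state, 0.78.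

One last look at the two barriers: the barrier in electronic energy above the reactant at its lowest located minimum at B3LYP-D3(BJ)/def2-SVP in the gas phase on the boat path, 29.2 kcal/mol, is higher than that on the chair path, 26.1 kcal/mol.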